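Start with what the drawing itself can vouch for: `C/[N:8]=[C:3](\c1ccoc1)[N-:7][N+:9]#[C:5]c1ccccc1>>C[n:8]1[c:3](-c2ccoc2)[n:7][n:9][c:5]1-c1ccccc1`. A methyl group sits on N8, a furan ring sits on C3 and a phenyl ring sits on C5. N7 carries the formal negative charge and N9 the formal positive one, and these two nitrogens lie between C3 and C5 in the open chain. The one bond that forms is C5-N8. On the left, C5-N9 is drawn triple and C3-N8 double; on the right, both stand in the new ring. The product has a five-membered ring. As drawn, from left to right, this step is a ring closure of an N-imidoyl nitrile imine to a 4H-1,2,4-triazole.

What has to be known now? How high is the barrier to this closure, and is that height one number or several? Which kind of energy is being quoted, and from which zero? Does the figure stay put when the level changes?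

Those terms have to be stated before any figure: the level is ωB97M-V/def2-TZVP//B3LYP-D3(BJ)/def2-SVP in the gas phase, the energies are given in electronic energy and a barrier is counted from the reactant at its lowest located minimum, unless something else is named. On those terms, the calculation gives the closure a 3.9 kcal/mol barrier at ωB97M-V/def2-TZVP//B3LYP-D3(BJ)/def2-SVP in the gas phase, in electronic energy, above the reactant at its lowest located minimum.

What does that figure leave out? The vibrations are the first thing to check. The next kind of energy brings a 3.5 kcal/mol barrier at ωB97M-V/def2-TZVP//B3LYP-D3(BJ)/def2-SVP in the gas phase, in electronic energy with zero-point energy, above the reactant at its lowest located minimum. Enthalpy comes after that, and for it the closure has a 3.0 kcal/mol barrier at ωB97M-V/def2-TZVP//B3LYP-D3(BJ)/def2-SVP in the gas phase, in enthalpy, above the reactant at its lowest located minimum. Free energy in its plain harmonic treatment yields a 3.9 kcal/mol barrier at ωB97M-V/def2-TZVP//B3LYP-D3(BJ)/def2-SVP in the gas phase, in free energy (harmonic, 1 atm), above the reactant at its lowest located minimum. And the low modes, which a harmonic treatment takes at face value? Their treatment brings a 3.9 kcal/mol barrier at ωB97M-V/def2-TZVP//B3LYP-D3(BJ)/def2-SVP in the gas phase, in free energy (low modes after Grimme, 1 atm), above the reactant at its lowest located minimum.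

Does the standard state matter as well? The standard state of a free energy for dissolved species is the fixed molar concentration at which each species is taken to stand when that free energy is quoted. The harmonic free energy on that footing comes to a 3.9 kcal/mol barrier at ωB97M-V/def2-TZVP//B3LYP-D3(BJ)/def2-SVP in the gas phase, in free energy (harmonic, 1 M), above the reactant at its lowest located minimum. With the low-mode treatment, the closure has a 3.9 kcal/mol barrier at ωB97M-V/def2-TZVP//B3LYP-D3(BJ)/def2-SVP in the gas phase, in free energy (low modes after Grimme, 1 M), above the reactant at its lowest located minimum.

Now the other axis: what do other levels give on the same geometries? Keeping the structures of the saddle point and of the minima on both sides as B3LYP-D3(BJ)/def2-SVP gave them, the barrier in electronic energy above the reactant at its lowest located minimum in the gas phase is 4.5 kcal/mol at B3LYP-D3(BJ)/def2-SVP, 4.6 kcal/mol at PBE0-D3(BJ)/def2-TZVP, 4.8 kcal/mol at ωB97X-D/def2-TZVP and 3.9 kcal/mol at ωB97M-V/def2-TZVP. Each functional can also be set against the one that produced the geometries: going from B3LYP-D3(BJ)/def2-SVP to PBE0-D3(BJ)/def2-TZVP//B3LYP-D3(BJ)/def2-SVP, in electronic energy in the gas phase, moves the barrier, counted from the reactant at its lowest located minimum, by 0.1 kcal/mol: the two values count as about the same. For the remaining comparison, going from B3LYP-D3(BJ)/def2-SVP to ωB97X-D/def2-TZVP//B3LYP-D3(BJ)/def2-SVP, in electronic energy in the gas phase, moves the barrier, counted from the reactant at its lowest located minimum, by 0.3 kcal/mol: the two values count as about the same.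

Where does the step lead? The closure has a -55.2 kcal/mol reaction energy at B3LYP-D3(BJ)/def2-SVP in the gas phase, in electronic energy, between the minima at the two ends of the path. The path ends with a -63.2 kcal/mol reaction energy at ωB97M-V/def2-TZVP//B3LYP-D3(BJ)/def2-SVP in the gas phase, in electronic energy, between the minima at the two ends of the path.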